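`C[C:2](C)=[S+:4][O-:7].C[C:8]#[C:6]C(F)(F)F`

Two bonds have to be made, C2-C8 and O7-C6, and through them the five-membered ring of the product closes. No bond is drawn as breaking outright. In the same step C2-S4 drops to a single bond, and C8-C6 goes from a triple bond to a double bond. The trifluoromethyl member, with its reacting atoms labelled, is `C[C:2](C)=[S+:4][O-:7].C[C:8]#[C:6]C(F)(F)F>>C[C:2]1(C)[S:4][O:7][C:6](C(F)(F)F)=[C:8]1C`, and the 2-pyridyl member is `C[C:2](C)=[S+:4][O-:7].C[C:8]#[C:6]c1ccccn1>>C[C:2]1(C)[S:4][O:7][C:6](c2ccccn2)=[C:8]1C`.

One thing separates the two reactions: the group on C6. That carbon is itself a reacting atom, the one that gains the bond to O7, and the varied group sits directly on it. What has to be known? Does this change touch the barrier at all, and by how much? Does its effect stay at O7-C6, or does it reach C2-C8 at the other end of the alkyne?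

Any answer in energy needs its terms stated: unless something else is named, an energy here is an electronic energy at ωB97M-V/def2-TZVP on geometries from B3LYP-D3(BJ)/def2-SVP in the gas phase, and a barrier is counted from the complex of the two partners. In the calculation, from the trifluoromethyl member to the 2-pyridyl member the barrier in electronic energy above the complex of the two partners at ωB97M-V/def2-TZVP//B3LYP-D3(BJ)/def2-SVP in the gas phase goes up by 4.1 kcal/mol, from 27.7 kcal/mol to 31.8 kcal/mol.

An energy gap names no bond, and each transition state has to be opened up. The group sits on C6. The question goes to O7-C6, the new bond on that carbon: how long is it at the saddle point? O7-C6 at the transition state of the 2-pyridyl member, 2.18 Å, is longer than that bond at the transition state of the trifluoromethyl member, 2.03 Å. And what of the other new bond at that point? C2-C8 at the transition state of the 2-pyridyl member, 2.29 Å, is shorter than that bond at the transition state of the trifluoromethyl member, 2.35 Å.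

A distance is one measure of a forming bond, and bond order is another; here bond orders are Wiberg bond orders in the IAO basis, at B3LYP-D3(BJ)/def2-SVP. How far have the two forming bonds come in each member? The mean share of their change in bond order that the two forming bonds have made at the transition state of the trifluoromethyl member, 31%, and that at the transition state of the 2-pyridyl member, 29%, are about the same. How evenly do they change? The synchronicity at the transition state of the 2-pyridyl member, 0.92, is smaller than that at the transition state of the trifluoromethyl member, 0.98. Where on the path do the two saddle points stand? The transition state is early in both members.

A sceptic also wants to see the far end of the path. Where does the step finish in energy? The reaction energy in electronic energy between the minima at the two ends of the path at ωB97M-V/def2-TZVP//B3LYP-D3(BJ)/def2-SVP in the gas phase for the 2-pyridyl member, -40.6 kcal/mol, is higher than that for the trifluoromethyl member, -42.8 kcal/mol.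

What do the calculations that produced the geometries give for these barriers? The trifluoromethyl member has a 20.7 kcal/mol barrier in electronic energy above the complex of the two partners at B3LYP-D3(BJ)/def2-SVP in the gas phase for the trifluoromethyl member. The 2-pyridyl member has a 24.8 kcal/mol barrier in electronic energy above the complex of the two partners at B3LYP-D3(BJ)/def2-SVP in the gas phase for the 2-pyridyl member.

And the O7-C6 distance at the transition state: does it go along with the barrier here?

In this pair the lower barrier in electronic energy above the complex of the two partners at ωB97M-V/def2-TZVP//B3LYP-D3(BJ)/def2-SVP in the gas phase goes with the shorter O7-C6 distance at the transition state.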